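Problem as set: ethylene and the dimethylamino diol react as `[CH2:5]=[CH2:7].C[N:1](C)[CH:8](O)[OH:4]>>O[CH:8]=[O:4].C[N:1](C)[CH2:7][CH3:5]`. How high is the barrier, and how do H4-O4 and C5-H4 compare in how far along each is at the transition state? The convention for the answer comes next.

The RGD1 data set reports no path followed from this saddle point at a DFT level; it assigned the saddle point to this reaction with a trained classifier. The saddle point and the energies are the set's: electronic energies at B3LYP-D3/TZVP in the gas phase, each side as the set optimised it, each molecule on its own. Ours, at B3LYP-D3(BJ)/def2-SVP on the set's geometries, are the bond orders (Wiberg, IAO basis) and the IAO charges.

Solution. Read the structures to begin with. In the reactants N1 is bonded to C8, and C8 carries O4, which carries H4; C5 and C7 are the two ethylene carbons. In the products N1 sits on C7, the former H4 sits on C5, and formic acid is left over. So C7-N1 forms and C5-H4 forms, while N1-C8 breaks and H4-O4 breaks. The reacting atoms N1, C8, O4, H4, C5 and C7 form a ring of six atoms at the transition state.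

What to anticipate without numbers? The forecaster reasoned that plain ethylene carries no polarising group and should accept neither the nitrogen nor H4 easily. It reasoned that nitrogen attacking while bound to C8 would become ammonium-like, with negative charge building on C5. The forecaster expected the ring arrangement to help somewhat but the barrier to be high all the same. For the geometry the forecaster pictured C7-N1 as fairly advanced. It expected N1-C8 to be noticeably stretched, and it thought that the oxygen lone pairs on C8 should ease that cleavage.

Now the energies. The calculation finds a 24.7 kcal/mol barrier above the separate reactants. On that height: the blind forecast of 55.0 kcal/mol for the barrier came out 30.3 kcal/mol too high. Between the two sides there is a reaction energy of -19.0 kcal/mol. The back reaction has a reverse barrier above the separate products that comes to 43.7 kcal/mol.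

Next the two nitrogen bonds. The blind forecast of 1.95 Å for C7-N1 at the transition state came out 0.09 Å too long, which counts as a hit. For the other bond at nitrogen, the forecast of 1.95 Å for N1-C8 came out 0.41 Å too long. In bond-order terms, C7-N1 has made 55% of its change in bond order, and N1-C8 has made 16% of its change in bond order.

Last, the hydrogen transfer that the problem asks about: H4-O4 has made 43% of its change in bond order, and C5-H4 has made 40% of its change in bond order.

The answer: a barrier of 24.7 kcal/mol above the separate reactants at B3LYP-D3/TZVP; H4-O4 and C5-H4 equally far along at the transition state.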